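Drawn structure first: `Cc1cc[cH:8][c:4](-[c:9]2[n:2]nn[n:7]2[CH2:1]c2cccnc2)[c:3]1[CH3:6]`. I'll walk in from the pyridine end. The pyridine ring is held through a ring carbon, with one further carbon between that attachment point and the ring nitrogen. From that attachment carbon a methylene group, carrying H1, leads onto N7 of a tetrazole ring. Going round the tetrazole, N7 is bonded to C9, the only carbon in that ring, and N2 is the other nitrogen bonded to C9. From C9 a single bond runs out to C4 of a benzene ring, and this is the bond to watch.

A neural network potential, OrbMol v2, supplied both geometries and energies.

On the benzene side, C4 sits between C3 and C8. H8 is attached to C8, H6 belongs to the methyl group on C3, and the ring carbon after C3 holds a methyl group of its own. The pyridine end just comes along for the ride, and the action is all at the junction of the tetrazole and benzene rings.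

No bond forms or breaks: this is a rotation about the bond between two aromatic rings, by way of the flat form.

Around C9-C4, N2 is bare, N7 bears a methylene carbon, C8 bears a hydrogen and C3 bears a methyl group. Going through the plane brings N7 past C8 and N2 past C3.

A second flat form, N7 beside C3, was left out.

The drawing leaves some things open, and I want them written down before I read the numbers. Through what range does the ring pair turn? Which contact gets tightest at the top, and how tight? Does the angle N2-C9-C4 open up to make room? Does the bond C9-C4 stretch on the way? What does the top cost, and where does the finish land against the start?

Geometry comes first, then energies. The twist of one ring against the other moves from about 85° through 0° at the top to about 65°. The dihedral angle N7-C9-C4-C3 is 180° at the top. At the top, where N7 meets C8, H1···H8 is down to 1.97 Å. Where N2 passes C3, N2···H6 closes to 2.48 Å at the top. At the outset the angle N2-C9-C4 is 129°, at the top 125°, at the finish 128°. C9-C4 reads 1.48 Å at the top, against 1.48 Å at the outset and 1.47 Å at the finish.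

Numbers mean electronic energy, gas phase, with barriers from the starting form.

The path climbs to a saddle point 8.0 kcal/mol above the start.

Only one starting conformer was followed.

From the finish, the same top stands at a return barrier of 5.9 kcal/mol.

The potential was trained to reproduce ωB97M-V/def2-TZVPD results.

Last line for my notes: counted from the start, the final form is 2.1 kcal/mol higher.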